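Student: How far does the barrier of this ethynyl shift depend on the level at which it is evaluated?

Tutor: Begin with the bonds that have to be made and broken. In `C#[C:5][CH:6](C=C)[C-:7]=[NH2+:2]` the ethynyl carbon C5 is bonded to C6, the carbon that also carries the vinyl group. Next to C6 stands C7, which is drawn with a negative formal charge and a double bond to the positively charged N2. In `C#[C:5]/[C:7]([NH2:2])=[CH:6]/C=C` the ethynyl group is bonded to C7. So C7-C5 forms and C6-C5 breaks: the ethynyl group moves from one carbon to its neighbour. The drawn structures show two further changes. C7-N2 drops to a single bond, which leaves a neutral amino group, and C7-C6 rises to a double bond, which stands next to the vinyl group in the product.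

At the saddle point C5, C6 and C7 form a three-membered ring of reacting atoms, and the changing bond C7-N2 lies outside that ring.

The saddle point and the minima on both sides of it were optimised at B3LYP-D3(BJ)/def2-SVP in the gas phase; each other level enters as a single point on those structures. A convention is needed before any energy: unless something else is named, an energy here is an electronic energy at B3LYP-D3(BJ)/def2-SVP in the gas phase, and a barrier is counted from the minimum at the reactant end of the path.

Two questions are open. How high is the barrier at each level? And how far does each of the other levels stand from the geometry's own?

On the first question, with the saddle point and the minima on both sides kept as optimised at B3LYP-D3(BJ)/def2-SVP, the barrier in electronic energy above the minimum at the reactant end of the path in the gas phase comes to 26.0 kcal/mol at B3LYP-D3(BJ)/def2-SVP, 25.6 kcal/mol at B3LYP/def2-SVP, 30.6 kcal/mol at M06-2X/def2-TZVP and 33.7 kcal/mol at ωB97M-V/def2-TZVP.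

The reaction energy has the same set of levels. At the geometry's own level the calculation finds a reaction energy of -45.5 kcal/mol in electronic energy between the minima at the two ends of the path at B3LYP-D3(BJ)/def2-SVP in the gas phase. The same level stripped of its dispersion term has a reaction energy of -46.2 kcal/mol in electronic energy between the minima at the two ends of the path at B3LYP/def2-SVP//B3LYP-D3(BJ)/def2-SVP in the gas phase. Next comes a reaction energy of -41.8 kcal/mol in electronic energy between the minima at the two ends of the path at M06-2X/def2-TZVP//B3LYP-D3(BJ)/def2-SVP in the gas phase. The fourth value is a reaction energy of -38.9 kcal/mol in electronic energy between the minima at the two ends of the path at ωB97M-V/def2-TZVP//B3LYP-D3(BJ)/def2-SVP in the gas phase.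

Now the second question, with the levels taken in the same order. As for the dispersion term, at B3LYP-D3(BJ)/def2-SVP, in electronic energy, the D3(BJ) dispersion term moves the barrier, counted from the minimum at the reactant end of the path, by 0.4 kcal/mol, which counts as about the same. Going from B3LYP-D3(BJ)/def2-SVP to M06-2X/def2-TZVP//B3LYP-D3(BJ)/def2-SVP, in electronic energy in the gas phase, raises the barrier, counted from the minimum at the reactant end of the path, by 4.6 kcal/mol. Going from B3LYP-D3(BJ)/def2-SVP to ωB97M-V/def2-TZVP//B3LYP-D3(BJ)/def2-SVP, in electronic energy in the gas phase, raises the barrier, counted from the minimum at the reactant end of the path, by 7.8 kcal/mol.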